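`CC[S:5][O:2][CH2:4][C:3]#[C:9]c1ccc(C(F)(F)F)cc1`

Notes to self on this sulfur step, so I can pick it up cold later. Start with the left-hand structure. S5 carries an ethyl group and is bonded to O2. O2 sits on the methylene carbon C4, and C4 is attached to C3, one end of a carbon-carbon triple bond. The other end, C9, carries a benzene ring with a trifluoromethyl group para to the alkyne. The whole change as drawn is `CC[S:5][O:2][CH2:4][C:3]#[C:9]c1ccc(C(F)(F)F)cc1>>CC[S@@:5](=[O:2])[C:9](c1ccc(C(F)(F)F)cc1)=[C:3]=[CH2:4]`.

Reading left to right, C9-S5 forms and C4-O2 breaks. On the right, S5 still holds its ethyl group and now also bonds to C9, with O2 as a doubly bonded oxygen. C9 keeps the aryl ring, and C3 sits in the middle of a cumulated pair of double bonds that ends at the methylene carbon C4. The step drawn here, read from left to right, is a [2,3]-sigmatropic rearrangement of a propargylic sulfenate to an allenyl sulfoxide. At the saddle point the reacting atoms form a ring of five atoms: S5, O2, C4, C3 and C9.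

The saddle point and the minima on both sides were optimised at B3LYP-D3(BJ)/def2-SVP, and every other level here is a single point on those structures. How high is the barrier at each level? What does each level give for the reaction energy, sign included?

The setting, unless another is named: electronic energy, B3LYP-D3(BJ)/def2-SVP, the gas phase, with a barrier measured from the minimum at the reactant end of the path. The calculation has a barrier of 21.2 kcal/mol at B3LYP-D3(BJ)/def2-SVP in the gas phase, in electronic energy, above the minimum at the reactant end of the path. The first single point gives a barrier of 25.6 kcal/mol at B3LYP/def2-SVP//B3LYP-D3(BJ)/def2-SVP in the gas phase, in electronic energy, above the minimum at the reactant end of the path. Next in my notes comes a barrier of 23.2 kcal/mol at M06-2X/def2-TZVP//B3LYP-D3(BJ)/def2-SVP in the gas phase, in electronic energy, above the minimum at the reactant end of the path. The last two single points share one functional across two basis sets, with a barrier of 24.1 kcal/mol at ωB97X-D/6-311+G(d,p)//B3LYP-D3(BJ)/def2-SVP in the gas phase, in electronic energy, above the minimum at the reactant end of the path and a barrier of 21.3 kcal/mol at ωB97X-D/def2-TZVP//B3LYP-D3(BJ)/def2-SVP in the gas phase, in electronic energy, above the minimum at the reactant end of the path.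

Now the two ends of the path, levels in the same order. The level of the structures themselves gives a 6.3 kcal/mol reaction energy at B3LYP-D3(BJ)/def2-SVP in the gas phase, in electronic energy, between the minima at the two ends of the path. The first single point has a 10.5 kcal/mol reaction energy at B3LYP/def2-SVP//B3LYP-D3(BJ)/def2-SVP in the gas phase, in electronic energy, between the minima at the two ends of the path. Then comes a 0.7 kcal/mol reaction energy at M06-2X/def2-TZVP//B3LYP-D3(BJ)/def2-SVP in the gas phase, in electronic energy, between the minima at the two ends of the path. The shared functional gives a 5.1 kcal/mol reaction energy at ωB97X-D/6-311+G(d,p)//B3LYP-D3(BJ)/def2-SVP in the gas phase, in electronic energy, between the minima at the two ends of the path, and on its second basis set a -3.4 kcal/mol reaction energy at ωB97X-D/def2-TZVP//B3LYP-D3(BJ)/def2-SVP in the gas phase, in electronic energy, between the minima at the two ends of the path.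

Back to the barrier, this time as shifts, again in the same order. For the dispersion term on its own, at B3LYP-D3(BJ)/def2-SVP, in electronic energy, the D3(BJ) dispersion term lowers the barrier, counted from the minimum at the reactant end of the path, by 4.4 kcal/mol. Turning to the next level, with B3LYP-D3(BJ)/def2-SVP as the reference, M06-2X/def2-TZVP//B3LYP-D3(BJ)/def2-SVP gives a barrier, counted from the minimum at the reactant end of the path, that is 2.0 kcal/mol higher, in electronic energy in the gas phase. For the shared functional on its first basis set, with B3LYP-D3(BJ)/def2-SVP as the reference, ωB97X-D/6-311+G(d,p)//B3LYP-D3(BJ)/def2-SVP gives a barrier, counted from the minimum at the reactant end of the path, that is 2.9 kcal/mol higher, in electronic energy in the gas phase. And on its second basis set, with B3LYP-D3(BJ)/def2-SVP as the reference, ωB97X-D/def2-TZVP//B3LYP-D3(BJ)/def2-SVP moves the barrier, counted from the minimum at the reactant end of the path, by no more than 0.1 kcal/mol, in electronic energy in the gas phase: the two values count as about the same.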